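`C/[N+:5]([CH2-:7])=[CH:3]/C#N.C1CC1[CH:6]=[CH2:2]>>C[N:5]1[CH2:7][C@@H:6](C2CC2)[CH2:2][C@H:3]1C#N`

`C/[N+:5]([CH2-:7])=[CH:3]/C#N.CO[CH:6]=[CH2:2]>>CO[C@H:6]1[CH2:7][N:5](C)[C@@H:3](C#N)[CH2:2]1`

Taken from left to right as drawn, each of the two reactions is a 1,3-dipolar cycloaddition of an azomethine ylide to an alkene.

Both reactions start from the same azomethine ylide, with a methyl group on its nitrogen N5, a methylene end at C7 and a cyano group on the other end at C3. As drawn, N5 carries the plus charge and C7 the minus charge. The other partner in each is an alkene with a methylene end at C2, double-bonded to C6. On the left-hand side of the cyclopropyl member, C6 carries a cyclopropyl group; on the left-hand side of the methoxy member, C6 carries a methoxy group, attached through its oxygen. The right-hand side of each reaction is one neutral molecule, a saturated five-membered ring with one nitrogen. Two bonds are new on that side, the same two in each member: C3-C2 forms and C7-C6 forms. C2-C6 drops to a single bond. The carbon-nitrogen double bond of the ylide becomes a single bond, and the two formal charges are gone. The one group that changes is the group on C6. On each side it sits directly on an atom whose bonds change: on the left an alkene carbon, on the right a ring carbon bonded to C7 and C2.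

A difference of 1.0 kcal/mol or less is too close to call; above that, the lower reaction energy is the more negative or less positive one; the structures of reactants and products were optimised once, in the gas phase, and both media use them; the reaction energies compared are electronic ones, from the single level B3LYP-D3(BJ)/def2-SVP; both reaction energies are defined alike: the difference between the separate, relaxed molecules of the two sides, with the left-hand side subtracted. In the gas phase the reaction energy of the cyclopropyl member is -58.3 kcal/mol and that of the methoxy member -52.8 kcal/mol; the difference comes to 5.5 kcal/mol, and the lower value belongs to the cyclopropyl member. The cyclopropyl member's reaction energy in a conductor-like polarizable continuum model of acetonitrile amounts to -53.0 kcal/mol, the methoxy member's to -48.4 kcal/mol: the cyclopropyl member is lower in reaction energy by 4.6 kcal/mol. The methoxy member's reaction energy less the cyclopropyl member's equals the energy of an exchange on paper, in which the methoxy member's reaction runs forwards and the cyclopropyl member's backwards. On going from the gas phase to the conductor-like model of acetonitrile the reaction energy of the cyclopropyl member shifts by +5.3 kcal/mol, the one of the methoxy member by +4.4 kcal/mol; the difference reads +5.5 kcal/mol in the gas phase and +4.6 kcal/mol in the conductor-like model of acetonitrile and so changes by 0.9 kcal/mol. The count for this class covers 603 pairs built from 487 reactions: one reaction energy shifts by 3.7 kcal/mol and a pair's difference by 0.6 kcal/mol (median sizes); in eight pairs out of ten the difference changes by 1.1 kcal/mol at most; a lower member can be named in the gas phase in 488 pairs: in the conductor-like model of acetonitrile the same member is lower in 466, the other in none, and the call is too close in 22; the pairs counted for the class include this pair. If a pair is a new one of this class, the difference in the gas phase serves as the estimate in the conductor-like model of acetonitrile, to within 1.1 kcal/mol eight times out of ten; the ranking is kept in 466 of 488 ranked pairs; for a single reaction energy the median shift is 3.7 kcal/mol: at least twice a difference's 0.6 kcal/mol; the accuracy of the continuum model is not what these counts test. This pair's own difference changes by 0.9 kcal/mol between the two settings, within the rule's 1.1 kcal/mol; and the cyclopropyl member keeps the lower reaction energy from the gas phase to the conductor-like model of acetonitrile.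

How often such an estimate holds was counted on some computed cases of the class; for further cases it may hold less often.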